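Does `[CH2:3]=[CH:9][O:2][CH2:4][C:6](=[CH2:7])O[Si](C)(C)C` rearrange through a chair or through a boat, and what can be said of each path?

Let us begin with the drawing, since a good deal can be read from it. The oxygen O2 sits between two carbon groups. On one side it carries a vinyl group, with C9 double-bonded to the methylene end C3. On the other side it carries the methylene C4, and C4 is joined to C6. C6 bears the trimethylsilyloxy group and a double bond to the methylene end C7. Walk along the chain C3, C9, O2, C4, C6, C7 and you count six atoms, with a double bond at each end of the chain.

Now write out the change: `C[Si](C)(C)O[C:6]([CH2:4][O:2][CH:9]=[CH2:3])=[CH2:7]>>C[Si](C)(C)O[C:6](=[CH2:4])[CH2:7][CH2:3][CH:9]=[O:2]`. C3-C7 forms and O2-C4 breaks. C9-O2 rises to a double bond, which gives the aldehyde group. C4-C6 rises to a double bond as well, and the silyloxy group stays on C6. C3-C9 drops to a single bond, and C6-C7 drops to a single bond.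

At the transition state the reacting atoms form a ring of six atoms. Here is the fork: both paths make and break the same bonds and lead to the same product, `C=C(CCC=O)O[Si](C)(C)C`. What separates them is the shape of that ring, chair on one path and boat on the other.

What would one expect from the structures alone? The forecaster reasoned that the chair would keep the two fragments staggered. It thought that the boat would force them into an eclipsed face-to-face arrangement. It argued that an open chain with no tethering ring should lean to the chair. The forecaster assumed that the silyloxy group on C6 would act on both transition states nearly equally. It reasoned that the unsubstituted C3 and C9 would bring no penalty that might narrow the gap. The forecaster expected that the chair path would have the lower barrier, and it guessed a figure for the gap.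

Unless something else is named, an energy here is an electronic energy at ωB97M-V/def2-TZVP on geometries from B3LYP-D3(BJ)/def2-SVP in the gas phase, and a barrier is counted from the reactant at its lowest located minimum.

On the order of the two paths, the blind forecast that the chair path would have the lower barrier holds: the barrier in electronic energy above the reactant at its lowest located minimum at ωB97M-V/def2-TZVP//B3LYP-D3(BJ)/def2-SVP in the gas phase on the chair path, 35.1 kcal/mol, is lower than that on the boat path, 38.3 kcal/mol.

The size of the separation comes next: the blind forecast of 6.0 kcal/mol for the gap by which the chair path would lie below the other, both barriers taken in electronic energy above the reactant at its lowest located minimum at ωB97M-V/def2-TZVP//B3LYP-D3(BJ)/def2-SVP in the gas phase, came out 2.8 kcal/mol too large.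

Setting the two computed paths side by side, the chair path is favoured over the boat path, of the paths computed, and the barrier in electronic energy above the reactant at its lowest located minimum at ωB97M-V/def2-TZVP//B3LYP-D3(BJ)/def2-SVP in the gas phase of the boat path lies 3.2 kcal/mol above that of the chair path.

What happens to the bonds at each saddle point? By bond order is meant the Wiberg bond order in the IAO basis, at B3LYP-D3(BJ)/def2-SVP. Keep your eye on the forming bond C3-C7 and the breaking bond O2-C4. The transition state is central in both paths. The two paths are about the same in the mean share of their change in bond order that the two forming and breaking bonds have made, the share of its change in bond order that C3-C7 has made, the share of its change in bond order that O2-C4 has made and the synchronicity, all at the transition state.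

Now take one path at a time. In the optimised structure, at the chair transition state, C3-C7 is less advanced than O2-C4. Turning to the other shape, at the boat transition state, O2-C4 is further along than C3-C7.

Both paths end at the same structure. As computed, the reaction energy in electronic energy between the separate, relaxed molecules of the two sides at ωB97M-V/def2-TZVP//B3LYP-D3(BJ)/def2-SVP in the gas phase on the chair path, -20.2 kcal/mol, and that on the boat path, -20.2 kcal/mol, are about the same.

Finally, in the calculation, the barrier in electronic energy above the reactant at its lowest located minimum at B3LYP-D3(BJ)/def2-SVP in the gas phase on the boat path, 32.2 kcal/mol, is higher than that on the chair path, 29.4 kcal/mol.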